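In `FC(F)(F)[C:8](=[CH2:2])[CH2:4][N:5]=[N+:9]=[N-:1]>>FC(F)(F)[C:8]([CH2:2][N:1]=[N+:9]=[N-:5])=[CH2:4]`, N1-C2 has to form and N5-C4 has to break. In the reactant, the azide chain is attached to C4 through N5, with N9 at its centre and N1 at its free end. C8 carries the trifluoromethyl group and is joined to C4 by a single bond and to C2 by a double bond. On the product side, the chain is attached to C2 through N1, and N5 is the free end. C4-C8 rises to a double bond, and C8-C2 drops to a single bond. The step drawn here, read from left to right, is a [3,3]-sigmatropic shift of an allylic azide (Winstein rearrangement). The molecules on the two sides of this step are the same, though atoms have changed places: the step is degenerate.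

What remains open can be put as questions. How high is the barrier of this step? From which point is it counted, and what does a different starting point give? How does the number change when the same saddle point is taken to other levels, and when a continuum medium is added? Where, in energy, does the step end?

The saddle point of this step can be quoted as several different barriers, all correct for what they count. To begin with a single convention, here the level is ωB97M-V/def2-TZVP//B3LYP-D3(BJ)/def2-SVP in the gas phase, energies are told in electronic energy and a barrier is measured from the reactant at its lowest located minimum, save where something else is named. The climb to the saddle point comes out as a 28.0 kcal/mol barrier above the reactant at its lowest located minimum, in electronic energy at ωB97M-V/def2-TZVP//B3LYP-D3(BJ)/def2-SVP in the gas phase.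

The minimum at the reactant end of the path is a starting point of its own. Counted from there, the same saddle point carries a 27.6 kcal/mol barrier above the minimum at the reactant end of the path, in electronic energy at ωB97M-V/def2-TZVP//B3LYP-D3(BJ)/def2-SVP in the gas phase.

The next thing to vary is the level of theory. Level after level on the same structures (the saddle point and the minima on both sides, from B3LYP-D3(BJ)/def2-SVP), the barrier in electronic energy above the reactant at its lowest located minimum in the gas phase reads 26.8 kcal/mol at B3LYP-D3(BJ)/def2-SVP, 28.8 kcal/mol at M06-2X/def2-TZVP, 29.6 kcal/mol at PBE0-D3(BJ)/def2-SVP, 32.4 kcal/mol at ωB97X-D/def2-SVP and 28.0 kcal/mol at ωB97M-V/def2-TZVP. Set against the level that supplied the geometries, going from B3LYP-D3(BJ)/def2-SVP to M06-2X/def2-TZVP//B3LYP-D3(BJ)/def2-SVP, in electronic energy in the gas phase, raises the barrier, counted from the reactant at its lowest located minimum, by 2.0 kcal/mol. Two further shifts stand on the same footing: going from B3LYP-D3(BJ)/def2-SVP to PBE0-D3(BJ)/def2-SVP//B3LYP-D3(BJ)/def2-SVP, in electronic energy in the gas phase, raises the barrier, counted from the reactant at its lowest located minimum, by 2.8 kcal/mol, and going from B3LYP-D3(BJ)/def2-SVP to ωB97X-D/def2-SVP//B3LYP-D3(BJ)/def2-SVP, in electronic energy in the gas phase, raises the barrier, counted from the reactant at its lowest located minimum, by 5.6 kcal/mol.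

The medium is varied last, on the same saddle point. For one solvent, the barrier, counted from the reactant at its lowest located minimum, falls by 2.0 kcal/mol on the way from the gas phase into a conductor-like polarizable continuum model of acetonitrile, at B3LYP-D3(BJ)/def2-SVP, in electronic energy, and the barrier, counted from the reactant at its lowest located minimum, falls by 2.8 kcal/mol on the way from the gas phase into the SMD (solvation model based on density) continuum model of acetonitrile, at B3LYP-D3(BJ)/def2-SVP, in electronic energy. For the other, the barrier, counted from the reactant at its lowest located minimum, falls by 1.1 kcal/mol on the way from the gas phase into a conductor-like polarizable continuum model of toluene, at B3LYP-D3(BJ)/def2-SVP, in electronic energy, and the barrier, counted from the reactant at its lowest located minimum, falls by 1.5 kcal/mol on the way from the gas phase into the SMD (solvation model based on density) continuum model of toluene, at B3LYP-D3(BJ)/def2-SVP, in electronic energy.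

The end of the path remains to be placed. The calculation finds a 0.0 kcal/mol reaction energy between the minima at the two ends of the path, in electronic energy at ωB97M-V/def2-TZVP//B3LYP-D3(BJ)/def2-SVP in the gas phase. The path shows a 0.0 kcal/mol reaction energy between the minima at the two ends of the path, in electronic energy at B3LYP-D3(BJ)/def2-SVP in the gas phase.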